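`CC(C)O[C:1]1=[CH:8][C:10](=[O:6])[C:3](=[O:5])[O:4]1`

Begin with the groups you can read off the drawing: an isopropoxy group on C1, the ring oxygen O4 beside it, and two neighbouring carbonyl groups at C10 and C3. Here is the step as drawn: `CC(C)O[C:1]1=[CH:8][C:10](=[O:6])[C:3](=[O:5])[O:4]1>>CC(C)O[C:1]([CH:8]=[C:10]=[O:6])=[O:4].[C-:3]#[O+:5]`. As drawn, from left to right, this step is a loss of carbon monoxide from a furan-2,3-dione to an alpha-oxoketene.

What is the reactant? It is a five-membered ring of C1, C8, C10, C3 and O4. C1 carries the isopropoxy group through its ether oxygen, is bonded to the ring oxygen O4, and is joined by a double bond to C8. C8 bears one hydrogen and links on to C10. C10 is a ketone carbon with O6 as its carbonyl oxygen, and it is bonded to C3. C3 has O5 as its carbonyl oxygen and closes the ring through O4.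

Which bonds must break? There are two, O4-C3 and C3-C10, and they are the two ring bonds at C3. So C3 departs with O5 as carbon monoxide, and C3-O5 rises to a triple bond. What stays behind is an open chain, and no new bond forms between separate atoms. O4 remains on C1, and O4-C1 rises to a double bond, which makes C1 the carbonyl carbon of an isopropyl ester. C8-C1 drops to a single bond. C10-C8 rises to a double bond, and C10, still bearing O6, is now the ketene carbon, while C8 keeps its hydrogen.

Electronic energies in the gas phase, barriers from the reactant at its lowest located minimum; both levels on geometries from B3LYP-D3(BJ)/def2-SVP. 18.4 kcal/mol at M06-2X/def2-TZVP, 17.6 kcal/mol at ωB97M-V/def2-TZVP: this step's barrier moves by -0.8 kcal/mol between the two. That move has a median of -1.0 kcal/mol in its class (219 steps computed alike) and runs from -1.5 kcal/mol to -0.4 kcal/mol in eight of ten: this step lies inside that span. A next step of this class computed alike: its barrier at M06-2X/def2-TZVP plus the class's median, give or take 0.6 kcal/mol, is what to expect at ωB97M-V/def2-TZVP: it held in eight of ten or more of these steps. For this step too the sum came within the allowance: 17.4 kcal/mol, 0.2 kcal/mol from its barrier at ωB97M-V/def2-TZVP.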